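On the left of `CS[C:3](=[S:7])[O:4][c:2]1ccc(-c2ccccc2)cc1>>CS[C:3]([S:7][c:2]1ccc(-c2ccccc2)cc1)=[O:4]`, the ring carbon C2 carries O4, and O4 links it to C3. C3 bears S7, drawn with a double bond, and a methylthio group. The ring at C2 is a benzene ring of six carbons, and the position opposite C2 holds a phenyl group. On the right, that same ring is attached through S7, C3 still holds the methylthio group, and O4 is a carbonyl oxygen. As drawn, from left to right, this step is a 1,3 shift of an aryl group from oxygen to sulfur in O-aryl thiono compounds.

Reading the two sides against each other, C2-S7 forms and C2-O4 breaks, while O4-C3 rises to a double bond and C3-S7 drops to a single bond. The methylthio group and the phenyl group stand in the same places on both sides.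

The saddle point and the minima on both sides were optimised at B3LYP-D3(BJ)/def2-SVP, and every other level here is a single point on those geometries. Three questions stay open. How high does the saddle point stand above the reactant? How far does that figure differ from level to level? What reaction energy belongs to each level? The discussion covers this one saddle point and its minima, and it ranks no level.

Here the level is B3LYP-D3(BJ)/def2-SVP in the gas phase, energies are told in electronic energy and a barrier is measured from the reactant at its lowest located minimum, save where something else is named. Three single-point levels are set beside the geometry's own. The first two share one basis set, and the third shares its basis set with the geometry's own level. Starting with the first, in electronic energy in the gas phase, the change from B3LYP-D3(BJ)/def2-SVP to B3LYP/6-31G(d)//B3LYP-D3(BJ)/def2-SVP moves the barrier, counted from the reactant at its lowest located minimum, by 0.5 kcal/mol: the two values count as about the same (this shift includes the effect of dropping the dispersion correction). For the second, in electronic energy in the gas phase, the change from B3LYP-D3(BJ)/def2-SVP to M06-2X/6-31G(d)//B3LYP-D3(BJ)/def2-SVP raises the barrier, counted from the reactant at its lowest located minimum, by 5.2 kcal/mol. For the third, in electronic energy in the gas phase, the change from B3LYP-D3(BJ)/def2-SVP to PBE0-D3(BJ)/def2-SVP//B3LYP-D3(BJ)/def2-SVP moves the barrier, counted from the reactant at its lowest located minimum, by 1.0 kcal/mol: the two values count as about the same.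

With the shifts told, the values themselves can be set out in the same order of levels. For this step, the barrier in electronic energy above the reactant at its lowest located minimum in the gas phase, always with the saddle point and the minima on both sides as optimised at B3LYP-D3(BJ)/def2-SVP, comes to 40.3 kcal/mol at B3LYP-D3(BJ)/def2-SVP, 39.8 kcal/mol at B3LYP/6-31G(d), 45.5 kcal/mol at M06-2X/6-31G(d) and 41.3 kcal/mol at PBE0-D3(BJ)/def2-SVP.

Now the other end of the step, the product `CSC(=O)Sc1ccc(-c2ccccc2)cc1`. For the step as a whole the calculation places a -13.5 kcal/mol reaction energy in electronic energy between the reactant and the product, each at its lowest located minimum at B3LYP-D3(BJ)/def2-SVP in the gas phase. Beside it stands a -13.1 kcal/mol reaction energy in electronic energy between the reactant and the product, each at its lowest located minimum at B3LYP/6-31G(d)//B3LYP-D3(BJ)/def2-SVP in the gas phase. Next comes a -11.7 kcal/mol reaction energy in electronic energy between the reactant and the product, each at its lowest located minimum at M06-2X/6-31G(d)//B3LYP-D3(BJ)/def2-SVP in the gas phase. The third single-point level closes the account with a -13.7 kcal/mol reaction energy in electronic energy between the reactant and the product, each at its lowest located minimum at PBE0-D3(BJ)/def2-SVP//B3LYP-D3(BJ)/def2-SVP in the gas phase.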